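Bonds to make and break, named by label, start from this drawing: `C[c:5]1[nH][cH:3][c:1](N)[cH:6]1>>C[C:5]12N[CH:3]1[C:1](N)=[CH:6]2`. This step is classed by the bonds that change in it: a carbon-carbon bond forms, an aromatic carbon-carbon bond becomes a double bond, two aromatic carbon-carbon bonds become single bonds and two aromatic carbon-nitrogen bonds become single bonds; the other members are steps that start from one molecule, taken from two public data sets and computed anew, that share this pattern. In the steps of one class the same bonds change and the same ones share an atom; the members have at most 9 non-hydrogen atoms.

The reactant `C[c:5]1[cH:6][c:1](N)[cH:3][nH]1` is a pyrrole, one five-membered aromatic ring that runs C5, the ring nitrogen with its hydrogen, C3, C1, C6 and back to C5. C5 carries the methyl group, C1 carries the amino group, and C3 and C6 carry one hydrogen each. C5 and C3 are the two carbons bonded to the ring nitrogen, and in the reactant they are not bonded to each other. C5-C3 is the bond to make: a new bond straight across the ring. The drawing has no ring bond that breaks outright; the bonds that give way lose order. C1-C3 drops to a single bond, C5-C6 drops to a single bond, and C1-C6 rises to a double bond. The product `C[C:5]12[CH:6]=[C:1](N)[CH:3]1N2` is an isomer of the reactant and a fused bicycle: C5-C3 is the shared edge of a new three-membered ring of C5, C3 and the nitrogen and a new four-membered ring of C5, C3, C1 and C6. C5 now bears the methyl group, the nitrogen, C3 and C6, and C3 bears its hydrogen, the nitrogen, C5 and C1. C1, with its amino group, and C6, with its hydrogen, are the two ends of the one double bond.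

Both barriers count from the minimum at the reactant end of the path, at B3LYP-D3(BJ)/def2-SVP, with geometries and harmonic frequencies of that level, as an ideal gas at 298.15 K and 1 atm; in this class one molecule passes through the saddle point. Zero-point energy, thermal enthalpy and entropy all change on the way up; the first two changes, and minus the temperature times the third, make the electronic barrier a free energy of activation. This step's barrier goes from 96.6 kcal/mol in electronic energy to 94.1 kcal/mol in free energy: by -2.5 kcal/mol. 58 steps counted for the class: a median correction of -1.8 kcal/mol, four in five between -2.8 kcal/mol and -0.9 kcal/mol; this step's correction lies inside that range. The rule to carry over: electronic barrier less 1.8 kcal/mol gives the barrier in free energy, within 1.0 kcal/mol for at least four in five counted steps. 96.6 kcal/mol less 1.8 kcal/mol leaves 94.8 kcal/mol; computed: 94.1 kcal/mol; the gap, 0.7 kcal/mol, lies inside the margin.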